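Notes to self on this insertion step, starting from the drawing. Partner A is `[C-:2]#[O+:5]`, which bears C2 and O5, and partner B is `N[CH:9]1CC1C=O`, which bears H9 and C9. C9 is a carbon of the three-membered carbocycle; it carries the amino group and H9. The neighbouring ring carbon carries an aldehyde group, which is not among the reacting atoms. To reach `N[C:9]1([CH:2]=[O:5])CC1C=O`, C2-H9 forms, C9-C2 forms and C9-H9 breaks. The reacting atoms C2, H9 and C9 make a ring of three atoms at the transition state.

What would one expect from the structures alone? The forecaster reasoned that an uncatalysed three-centre insertion should be costly, because a stable triple bond has to become a carbonyl while a strong bond to hydrogen is given up. It thought the amino group on C9 would give H9 hydride-like character and would steady positive character on C9, and it mistakenly expected the cyclopropane ring to help as well, though such a ring destabilises positive charge on one of its own carbons. The forecaster concluded that the barrier should come below that of an unactivated alkane. For the geometry, the forecaster pictured H9 roughly midway between the two carbons, slightly closer to C2. It expected the breaking bond to have moved further in bond order than the forming bond to hydrogen.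

Now the geometry. The optimised saddle point has C2-H9 at 1.10 Å and C9-C2 at 2.14 Å and C9-H9 at 1.69 Å at the transition state. For reference, the path starts with C9-H9 at 1.09 Å at the reactant end of the path and ends with C2-H9 at 1.12 Å at the product end of the path. On the forming bond to hydrogen: the blind forecast of 1.32 Å for C2-H9 at the transition state came out 0.22 Å too long. The forecast of 1.48 Å for C9-H9 came out 0.21 Å too short.

How far has each bond come? A word on definitions: by bond order is meant the Wiberg bond order in the IAO basis, by charge the IAO charge, at B3LYP-D3(BJ)/def2-SVP. In the calculation, C9-H9 stands at 92% of its change in bond order at the transition state, and C2-H9 stands at 90% of its change in bond order. As to which of these two is further along, the blind forecast that C9-H9 would be further along than C2-H9 at the transition state does not hold: at the transition state, C9-H9 and C2-H9 are about equally far along. The carbon-carbon bond is the remaining one: C9-C2 stands at 58% of its change in bond order at the transition state. Where between the two ends does this lie? The saddle point is late. What moves in the imaginary mode? C9-H9 makes up 94% of the stretching of the three forming and breaking bonds in the imaginary mode.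

Which partner pays to reach this shape? Convention for energies: the level is ωB97M-V/def2-TZVP//B3LYP-D3(BJ)/def2-SVP in the gas phase and the energies are given in electronic energy, unless something else is named; a barrier is counted from the separated molecules. The electronic distortion energy of partner B at B3LYP-D3(BJ)/def2-SVP in the gas phase, 63.8 kcal/mol, is larger than that of partner A, 1.9 kcal/mol.

How high is the barrier? Computed across the three methods, the barrier in electronic energy above the separated molecules in the gas phase, always with the saddle point and the minima on both sides as optimised at B3LYP-D3(BJ)/def2-SVP, comes to 73.4 kcal/mol at B3LYP-D3(BJ)/def2-SVP, 83.4 kcal/mol at M06-2X/def2-TZVP and 84.1 kcal/mol at ωB97M-V/def2-TZVP. Against that number, the blind forecast of 58.0 kcal/mol for the barrier in electronic energy above the separated molecules at ωB97M-V/def2-TZVP//B3LYP-D3(BJ)/def2-SVP in the gas phase came out 26.1 kcal/mol too low.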